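`C=[C:9]([O:2]C)/[C:1](N)=[CH:6]\C`

Nothing about this rearrangement is taken on trust here; each claim waits for its number.

The atoms that do the work close a ring of four at the transition state: O2, C9, C1 and C6. The starting material is `C=[C:9]([O:2]C)/[C:1](N)=[CH:6]\C`. In it O2, the oxygen of a methoxy group, is bonded to C9. C9 is joined to C1, which bears the amino group, and C1 is drawn with a double bond to C6, the carbon that carries a methyl group. The product is `C=[C:9]=[C:1](N)[CH:6](C)[O:2]C`. There O2 is attached to C6, and C9 has become the middle carbon of an allene. Reading one drawing against the other gives the list of changes. C6-O2 forms. C9-O2 breaks. C1-C6 drops to a single bond. C9-C1 rises to a double bond. The methoxy group therefore moves across the three-carbon chain from one end to the other.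

A drawing says nothing about energy or timing, and a sceptic has several things to ask. How high is the barrier? Where along the path does the transition state lie? Do the bond changes come in one stage or in several? Where does each of the two bonds to oxygen stand near either end of the path?

Two conventions have to be fixed so that the figures mean something. On the energies, the level is B3LYP-D3(BJ)/def2-SVP in the gas phase and the energies are given in electronic energy, unless something else is named; a barrier is counted from the minimum at the reactant end of the path. On the electronic measures, the charges are IAO charges and the bond orders are of Wiberg's kind, in the IAO basis.

Start at the reactant end and look at the two distances from O2, one to C9 and one to C6. The calculation finds that at 4% of the stretch of the path in which the bonds change the electronic energy at B3LYP-D3(BJ)/def2-SVP in the gas phase is 39.3 kcal/mol above the minimum at the reactant end of the path, with C6-O2 at 2.25 Å (bond order 0.04), C9-O2 at 1.40 Å (0.99).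

The next thing to know is the count of stages, and here along the path the bonds change in one stage. Each bond to oxygen has its own midpoint, which can be located separately: C6-O2 reaches half of its change at 46% of the stretch of the path in which the bonds change, and C9-O2 reaches half of its change at 56% of that stretch.

What of the saddle point itself? On its position, the transition state comes at 52% of that stretch, and judged by how far the bond changes have come, the transition state is central. The point of the path closest to it is worth inspecting for the same two distances: at 50% of the stretch of the path in which the bonds change the electronic energy at B3LYP-D3(BJ)/def2-SVP in the gas phase is 79.0 kcal/mol above the minimum at the reactant end of the path, with C6-O2 at 1.77 Å (bond order 0.56), C9-O2 at 1.65 Å (0.63).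

Now go on to the product end and ask again where O2 sits between its two carbons. In the computed path, at 97% of that stretch the energy is 47.0 kcal/mol, with C6-O2 at 1.46 Å (bond order 0.90), C9-O2 at 2.15 Å (0.06).

That leaves the height of the climb, which a sceptic wants from two methods side by side. The path's own level yields a barrier of 79.0 kcal/mol in electronic energy above the minimum at the reactant end of the path at B3LYP-D3(BJ)/def2-SVP in the gas phase. Single-point energies on the same geometries return a barrier of 79.3 kcal/mol in electronic energy above the minimum at the reactant end of the path at ωB97M-V/def2-TZVP//B3LYP-D3(BJ)/def2-SVP in the gas phase.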